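Start with the groups, and read them off the drawing: `CC(=O)OC[C:4]#[N+:6][N-:5][CH:7]=[CH2:1]>>CC(=O)OC[C:4]1=[N:6][N:5]=[CH:7][CH2:1]1`. The step drawn here, read from left to right, is a 1,5-electrocyclisation of an N-vinyl nitrile imine. What do you see on the reactant? Walk along the chain from one end. C1 is the terminal methylene of the vinyl group, and it carries two hydrogens. C7 is the vinyl carbon with one hydrogen, double-bonded to C1 and singly bonded to N5. N5 carries the formal negative charge and has no hydrogen. N6 carries the formal positive charge; it is bonded to N5 and triply bonded to C4. And C4? It bears no hydrogen, and its one substituent is a methylene bonded to the oxygen of an acetate ester. So the reacting atoms make an open chain of five, C1, C7, N5, N6 and C4, and the ester group stands on the C4 end of it.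

Which bonds change? The two ends of the chain are joined: C4-C1 forms, and it is the one new bond between atoms that were apart in the reactant. C7-C1 drops to a single bond. N5-C7 rises to a double bond. C4-N6, a triple bond as drawn, becomes a double bond. Does anything leave? Nothing does, and no hydrogen moves, so reactant and product are isomers. The product has a new five-membered ring with two adjacent nitrogens, and it carries no formal charges: C1 is now a ring methylene between C4 and C7, and C4 keeps the side chain with the ester.

The geometries come from B3LYP-D3(BJ)/def2-SVP; the barriers, electronic energies in the gas phase, count from the reactant at its lowest located minimum. The barrier of this step: 16.6 kcal/mol at B3LYP-D3(BJ)/def2-SVP; 13.3 kcal/mol at ωB97M-V/def2-TZVP; the move, -3.3 kcal/mol. For that change the class's median is -3.3 kcal/mol over 99 steps computed alike; eight of ten lie between -4.6 kcal/mol and -2.9 kcal/mol; this step lies inside that span. What to allow for on a next step of this class computed alike: 1.3 kcal/mol around the barrier at B3LYP-D3(BJ)/def2-SVP with the class's median added, as in eight of ten or more of these steps. For this step the sum is 13.3 kcal/mol and the barrier at ωB97M-V/def2-TZVP 13.3 kcal/mol: 0.0 kcal/mol apart, within the allowance; without the median added the miss is 3.3 kcal/mol; this step is one of the 99 steps counted.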